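`CC(=O)[C:5]1=[CH:3][C:4](=O)[C@@H:1]1[Si](C)(C)C>>CC(=O)/[C:5]([CH:3]=[C:4]=O)=[CH:1]/[Si](C)(C)C`

`C[Si](C)(C)[C@H:1]1[C:4](=O)[CH:3]=[C:5]1F>>C[Si](C)(C)/[CH:1]=[C:5](/F)[CH:3]=[C:4]=O`

One class holds both reactions shown: taken from left to right as drawn, either one is an electrocyclic ring opening of a cyclobutenone to a vinylketene.

The single change between the two structures is the group on C5: the acetyl member carries an acetyl group there, the fluoro member a fluorine atom. On the left-hand side of each reaction stands a four-membered ring of C1, C4, C3 and C5: C4 is the carbonyl carbon, C3 bears one hydrogen and is double-bonded to C5, and C1 bears one hydrogen and the trimethylsilyl group. On the right-hand side stands an open chain that runs C1, C5, C3, C4 and ends in the oxygen on C4. The bonds that change are the same in both members. C4-C1 breaks, which opens the ring. C5-C1 rises to a double bond, as does C4-C3, and C3-C5 drops to a single bond. The changed group sits on C5 on both sides of each reaction, and so on an atom whose bonds change. C5 is bonded to C1, one end of the bond that breaks, and to C3; C4, the other end, lies two bonds from C5 on the left-hand side, through C3.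

The reaction energies compared are electronic ones, from the single level B3LYP-D3(BJ)/def2-SVP; one definition serves both members: right-hand side less left-hand side, taken between the reactant and the product, each at its lowest located minimum; the same structures, those optimised in the gas phase, are used in both media; lower means more negative or less positive, and a lower member is named only where the two differ by more than 1.0 kcal/mol. In the gas phase, -3.8 kcal/mol is computed as the reaction energy of the acetyl member, -4.6 kcal/mol as that of the fluoro member; neither is named as the lower, since 0.8 kcal/mol is too close to call. The acetyl member has a reaction energy of -2.8 kcal/mol in a conductor-like polarizable continuum model of toluene, the fluoro member one of -3.9 kcal/mol; the two differ by 1.1 kcal/mol, with the fluoro member the lower. The difference, the fluoro member's reaction energy less the acetyl member's, is what a formal exchange would cost or give: the fluoro member's reaction forwards together with the acetyl member's backwards. The acetyl member's reaction energy shifts by +1.0 kcal/mol between the gas phase and the conductor-like model of toluene; the fluoro member's shifts by +0.7 kcal/mol; with its sign, the difference is -0.8 kcal/mol before and -1.1 kcal/mol after the change, 0.3 kcal/mol apart. For this class the count runs over 275 pairs, which draw on 256 reactions: a pair's difference changes by a median of 0.3 kcal/mol, against 1.0 kcal/mol for a reaction energy alone, both as sizes; in eight pairs out of ten the change is 0.5 kcal/mol or less; of 198 pairs with a lower member in the gas phase, that member is still the lower in the conductor-like model of toluene in 188, the other one in none, and the call is too close in 10; this pair is one of the pairs counted for the class. Given a further pair from this class, the difference in the gas phase is kept as the estimate in the conductor-like model of toluene, with 0.5 kcal/mol either way covering eight cases out of ten; in 188 of the 198 ranked pairs the lower member stays the same; one reaction energy alone shifts by 1.0 kcal/mol in the median, at least double the 0.3 kcal/mol of a difference; whether the continuum model is right in itself, these counts do not say. Held against that rule, this pair's difference changes by 0.3 kcal/mol, within the rule's 0.5 kcal/mol; in the gas phase no lower member can be named, while in the conductor-like model of toluene the fluoro member lies lower.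

How often such an estimate holds was counted on some computed cases of the class; for further cases it may hold less often.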